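`C[Si](C)(C)OC/[CH:2]=[O+:1]/[BH3-:7]`

You have two bonds to deal with here: H7-C2 has to form and B7-H7 has to break, in `C[Si](C)(C)OC/[CH:2]=[O+:1]/[BH3-:7]>>C[Si](C)(C)OC[CH2:2][O:1][BH2:7]`. As drawn, from left to right, this step is a hydride shift from boron to carbon in the Lewis adduct of a borane and a carbonyl compound. What stands on the left? It is one molecule, an adduct. Boron atom B7 carries three hydrogens, H7 among them, and a formal negative charge. B7 is bonded to O1, which carries a formal positive charge and a double bond to C2. And what sits on C2? You find one hydrogen and a methylene group, and that methylene carbon holds the oxygen of the trimethylsilyl ether. What do you find on the right? C2 carries the former H7 and a second hydrogen, and C2-O1 drops to a single bond. B7 has two hydrogens and O1 as its neighbours, and both formal charges are gone. Barriers are heights above the reactant at its lowest located minimum; the structures are the gas-phase ones throughout, and a solvent model is laid on them in single-point calculations; one level serves throughout, B3LYP-D3(BJ)/def2-SVP, and the energies are electronic. For this step the calculation gives a barrier of 16.0 kcal/mol in the gas phase and of 17.8 kcal/mol in a conductor-like polarizable continuum model of toluene; the shift with the change of medium is +1.8 kcal/mol. Across the 257 steps counted in this class, the barrier shifts by a median of +1.5 kcal/mol, in eight of ten steps by +1.1 kcal/mol to +1.9 kcal/mol; this step is one of the counted; it lies within that span. For a further step that belongs to this class, to get the barrier in the conductor-like model of toluene, add 1.5 kcal/mol to the one in the gas phase; the margin on that is 0.4 kcal/mol, the farthest that the span runs from its median; the margin tells how well the one medium's barrier can stand in for the other's, nothing on the continuum model's accuracy. Worked through for this step, 16.0 kcal/mol plus 1.5 kcal/mol equals 17.5 kcal/mol, beside 17.8 kcal/mol computed in the conductor-like model of toluene, so that 0.3 kcal/mol lies between the two, inside the margin; with nothing added the gap would be 1.8 kcal/mol.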